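Bonds to make and break in `COc1ccc([C@H:5]([CH:7]=[CH2:4])[S:9][C:6]#[N:8])cc1>>COc1ccc(/[CH:5]=[CH:7]/[CH2:4][N:8]=[C:6]=[S:9])cc1`: N8-C4 forms and S9-C5 breaks. The step drawn here, read from left to right, is a [3,3]-sigmatropic rearrangement of an allylic cyanate or thiocyanate to an isocyanate or isothiocyanate.

One molecule on each side, and the two are isomers. The reactant is a thiocyanate. Its stereocentre is C5, which carries a hydrogen, a benzene ring, S9 and the vinyl group made of C7 and C4. The benzene ring has a methoxy group para to C5, and no bond of the ring or of the methoxy group is on the list of changes. C7 bears one hydrogen and C4 is a methylene end. S9 has two neighbours, C5 and C6. C6 has a triple bond to N8, and N8 has no other neighbour.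

Four bond orders change as well. C6-S9 rises to a double bond, and N8-C6 drops from triple to a double bond. In the carbon chain, C5-C7 rises to a double bond and C7-C4 drops to a single bond. At the saddle point the reacting atoms form a ring of six atoms, running S9, C5, C7, C4, N8, C6 and back to S9.

The product is an isothiocyanate. N8 now sits on C4, which keeps its two hydrogens, and C6 stands between N8 and S9 with a double bond to each. S9 is now a terminal atom. C5 bears its hydrogen and the benzene ring and is no longer a stereocentre, and its new double bond to C7 is drawn trans.

Both barriers are electronic energies in the gas phase, counted from the reactant at its lowest located minimum, on geometries from B3LYP-D3(BJ)/def2-SVP. This step's barrier reads 11.7 kcal/mol at B3LYP/def2-SVP and 11.0 kcal/mol at B3LYP-D3(BJ)/def2-SVP, a move by -0.7 kcal/mol. The 165 steps of its class computed alike show -1.8 kcal/mol in the median for that change, eight of ten between -2.7 kcal/mol and -0.8 kcal/mol: this step lies over the upper end of that span. For a next step of this class computed alike: add the class's median to the barrier at B3LYP/def2-SVP and allow for 1.0 kcal/mol: so near the sum came to the barrier at B3LYP-D3(BJ)/def2-SVP in eight of ten or more of these steps. For this step the sum did not come within the allowance: 9.9 kcal/mol, 1.1 kcal/mol from its barrier at B3LYP-D3(BJ)/def2-SVP. With the geometries unchanged, a better level, ωB97M-V/def2-TZVP, gives this step a barrier of 21.9 kcal/mol.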